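Start with the drawing: `COC/[C:9](=[CH:5]/[N-:1][N+:3]#[C:2]C)[CH3:6]>>COC[C:9](/[CH:5]=[N:1]\[N:3]=[CH:2]\C)=[CH2:6]`. C2, the carbon that ends up with the hydrogen, carries a methyl group and is drawn with a triple bond to the positively charged N3. Next along the chain is the negatively charged N1, which is joined to the vinyl carbon C5. At the other end of the vinyl group, C9 carries a methoxymethyl group and the methyl carbon C6, and H6 is one of the hydrogens on C6. Comparing the two sides, the H6-C2 bond forms and the H6-C6 bond breaks. C6-C9 rises to a double bond, C5-N1 rises to a double bond, and C9-C5 drops to a single bond. N3-C2 is drawn as a double bond on the right. The step drawn here, read from left to right, is a [1,6] shift of hydrogen from a methyl group, cis to the dipole on the far carbon of the vinyl group, to the nitrile carbon of an N-vinyl nitrile imine, giving an azine. This shift is one of two rival steps of this nitrile imine, and this calculation does not show it to beat the other, ring closure to a 4H-pyrazole.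

The saddle point and the minima on both sides were optimised at B3LYP-D3(BJ)/def2-SVP, and every other level here is a single point on those structures. How high is the saddle point for moving H6 across to C2? Where does the azine lie relative to the nitrile imine? And how much do those two figures change with the choice of level? Unless something else is named, barriers are counted from the reactant at its lowest located minimum and given in electronic energy, in the gas phase, at B3LYP-D3(BJ)/def2-SVP.

For the hydrogen shift, the calculation gives a barrier of 23.8 kcal/mol at B3LYP-D3(BJ)/def2-SVP in the gas phase, in electronic energy, above the reactant at its lowest located minimum. The azine comes out with a -19.5 kcal/mol reaction energy at B3LYP-D3(BJ)/def2-SVP in the gas phase, in electronic energy, between the reactant and the product, each at its lowest located minimum.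

The first single point yields a barrier of 25.6 kcal/mol at M06-2X/6-311+G(d,p)//B3LYP-D3(BJ)/def2-SVP in the gas phase, in electronic energy, above the reactant at its lowest located minimum. For the azine, the same single point yields a -23.4 kcal/mol reaction energy at M06-2X/6-311+G(d,p)//B3LYP-D3(BJ)/def2-SVP in the gas phase, in electronic energy, between the reactant and the product, each at its lowest located minimum. Set against B3LYP-D3(BJ)/def2-SVP, M06-2X/6-311+G(d,p)//B3LYP-D3(BJ)/def2-SVP raises the barrier, counted from the reactant at its lowest located minimum, by 1.8 kcal/mol; both barriers are in electronic energy in the gas phase.

The second single point yields a barrier of 24.5 kcal/mol at ωB97X-D/def2-SVP//B3LYP-D3(BJ)/def2-SVP in the gas phase, in electronic energy, above the reactant at its lowest located minimum. For the azine, this one yields a -21.4 kcal/mol reaction energy at ωB97X-D/def2-SVP//B3LYP-D3(BJ)/def2-SVP in the gas phase, in electronic energy, between the reactant and the product, each at its lowest located minimum. Set against B3LYP-D3(BJ)/def2-SVP, ωB97X-D/def2-SVP//B3LYP-D3(BJ)/def2-SVP moves the barrier, counted from the reactant at its lowest located minimum, by 0.7 kcal/mol: the two values count as about the same; both barriers are in electronic energy in the gas phase.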